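`O=[C:5]=[CH:2]c1cccs1.Fc1cc(F)cc([CH:7]=[O:1])c1>>O=[C:5]1[C@H:2](c2cccs2)[C@H:7](c2cc(F)cc(F)c2)[O:1]1`

`O=[C:5]=[CH:2]F.Fc1cc(F)cc([CH:7]=[O:1])c1>>O=[C:5]1[C@H:2](F)[C@H:7](c2cc(F)cc(F)c2)[O:1]1`

One class holds both reactions shown: taken from left to right as drawn, either one is a [2+2] cycloaddition of a ketene with a carbonyl compound to a beta-lactone.

One change between the two: the group on C2. The 2-thienyl member carries a 2-thienyl group there, the fluoro member a fluorine atom. In the 2-thienyl member, the thiophene ring is attached to C2 through its carbon next to sulfur; in the fluoro member, the fluorine is bonded straight to C2.

Left-hand side of each reaction: two separate molecules. One is the ketene, with C5 doubly bonded to its oxygen and to C2, and with C2 holding one hydrogen and the varied group. The other is the aldehyde, identical in both members: a benzene ring with two fluorines, bearing C7, which is doubly bonded to O1.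

Right-hand side of each reaction: one molecule, containing a four-membered ring. Going round that ring: O1, C5, C2, C7, and back to O1.

Bond changes, the same for both reactions: C2-C7 forms and C5-O1 forms. C2-C5 drops to a single bond, and C7-O1 drops to a single bond. No pair of bonded atoms on the left-hand side ends up unconnected.

Position of the varied group: on C2 on both sides, so directly on an atom whose bonds change. On the left, C2 is the end of the ketene's double bond to C5; on the right, C2 is the ring atom between C5 and C7.

One definition serves both members: right-hand side less left-hand side, taken between the separate, relaxed molecules of the two sides; two reaction energies within 1.0 kcal/mol of each other are too close to call; otherwise the more negative one is named as the lower; the four numbers rest on the structures optimised at B3LYP-D3(BJ)/def2-SVP; what is compared throughout is the electronic reaction energy in the gas phase.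

The 2-thienyl member's reaction energy at B3LYP-D3(BJ)/def2-SVP amounts to -28.5 kcal/mol, the fluoro member's to -39.9 kcal/mol; the two differ by 11.4 kcal/mol, with the fluoro member the lower.

At B3LYP-D3(BJ)/def2-TZVP the 2-thienyl member shows a reaction energy of -22.8 kcal/mol, the fluoro member one of -33.9 kcal/mol: a difference of 11.1 kcal/mol, and the fluoro member lies lower.

The fluoro member's reaction energy less the 2-thienyl member's equals the energy of an exchange on paper, in which the fluoro member's reaction runs forwards and the 2-thienyl member's backwards.

The step from B3LYP-D3(BJ)/def2-SVP to B3LYP-D3(BJ)/def2-TZVP changes the reaction energy of the 2-thienyl member by +5.7 kcal/mol and that of the fluoro member by +6.0 kcal/mol; the difference between the two changes by 0.3 kcal/mol, from -11.4 kcal/mol to -11.1 kcal/mol.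

In this class, where 461 pairs of 357 reactions are counted, signs aside, the median is 6.2 kcal/mol for a reaction energy's shift and 0.4 kcal/mol for a difference's change, and 1.1 kcal/mol bounds the change in eight pairs out of ten; a lower member can be named at B3LYP-D3(BJ)/def2-SVP in 393 pairs: at B3LYP-D3(BJ)/def2-TZVP the same member is lower in 382, the other in none, and the call is too close in 11; this pair is one of the pairs counted for the class.

In the case of one more pair from this class, no correction is applied: the difference at B3LYP-D3(BJ)/def2-SVP is taken over at B3LYP-D3(BJ)/def2-TZVP, and eight times out of ten that misses by 1.1 kcal/mol or less; the lower member stays the lower in 382 of 393 pairs that can be ranked; a difference changes by 0.4 kcal/mol in the median, a reaction energy on its own shifts by 6.2 kcal/mol: at least twice as much; whether either level is right in itself, these counts do not say.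

Carried over unchanged, this pair's difference would be off by 0.3 kcal/mol, within the 1.1 kcal/mol allowed; the fluoro member stays the lower member, at B3LYP-D3(BJ)/def2-SVP and at B3LYP-D3(BJ)/def2-TZVP.

How often such an estimate holds was counted on some computed cases of the class; for further cases it may hold less often.

With the geometries unchanged, a better level, ωB97M-V/def2-TZVP, gives reaction energies of -31.3 kcal/mol for the 2-thienyl member and -41.6 kcal/mol for the fluoro member.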